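`CC(C)/[CH:6]=[S+:9]/[O-:2].c1cncc(C[C:7]#[CH:5])c1>>CC(C)[C@@H:6]1[S:9][O:2][C:7](Cc2cccnc2)=[CH:5]1`

`CC(C)/[CH:6]=[S+:9]/[O-:2].CC(=O)OCC[C:7]#[CH:5]>>CC(=O)OCC[C:7]1=[CH:5][C@H:6](C(C)C)[S:9][O:2]1`

Read from left to right, both reactions drawn here are of one class: each is a 1,3-dipolar cycloaddition of a sulfine (a thiocarbonyl oxide) to an alkyne.

Both reactions start from the same sulfine, whose carbon C6 carries a hydrogen and an isopropyl group and is doubly bonded to S9. S9 bears a formal positive charge and a single bond to O2, which bears a formal negative charge. The other reactant in each case is a terminal alkyne, with a hydrogen on C5, the triple bond C5-C7 and a methylene group on C7. Two bonds form: C6-C5 and O2-C7. The sulfine thus adds across the alkyne through its end atoms, with C6 joined to the hydrogen-bearing alkyne carbon and O2 to the substituted one. No bond is drawn as breaking: C6-S9 drops to a single bond, C5-C7 drops to a double bond, and S9 stays bonded to O2. The changed group stands on the methylene attached to C7, one atom away from an atom that gains a bond. In the 3-pyridyl member that methylene carries the 3-pyridyl group, a pyridine ring whose nitrogen sits meta to the point of attachment. In the acetoxymethyl member it carries the acetoxymethyl group, a second methylene bound to the oxygen of an acetate ester. Each product is a neutral five-membered ring whose atoms run O2, C7, C5, C6, S9, with the double bond C5-C7, the isopropyl group on C6, and the methylene with its group on C7.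

Electronic energy and the gas phase apply to every barrier here; one set of geometries, from B3LYP-D3(BJ)/def2-SVP, serves both levels; the zero of both barriers is the separated molecules; which barrier is the lower is said only for gaps over 1.0 kcal/mol.

At B3LYP-D3(BJ)/def2-SVP one finds a barrier of 9.7 kcal/mol for the 3-pyridyl member and of 7.0 kcal/mol for the acetoxymethyl member: the two lie 2.7 kcal/mol apart, and the acetoxymethyl member has the lower barrier.

The 3-pyridyl member comes to a barrier of 17.4 kcal/mol at B3LYP-D3(BJ)/def2-TZVP, the acetoxymethyl member to one of 17.4 kcal/mol: the two are the same to the tenth, too close to call.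

The 3-pyridyl member's barrier moves by +7.7 kcal/mol from B3LYP-D3(BJ)/def2-SVP to B3LYP-D3(BJ)/def2-TZVP, the acetoxymethyl member's by +10.4 kcal/mol; the acetoxymethyl member's barrier less the 3-pyridyl member's makes a gap of -2.7 kcal/mol before the change and of 0.0 kcal/mol after, a move of 2.7 kcal/mol.

For the 562 pairs counted in this class, which 457 reactions make up, by size, the median move is 8.1 kcal/mol for a barrier and 0.6 kcal/mol for a gap, and eight gaps of ten move by 1.0 kcal/mol or less; the order that is called at B3LYP-D3(BJ)/def2-SVP, in 276 pairs, stands at B3LYP-D3(BJ)/def2-TZVP in 217, is turned round in none and is too close to call in 59; this pair is one of those counted.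

If a further pair of this class is in question, take the gap at B3LYP-D3(BJ)/def2-SVP as the estimate of the gap at B3LYP-D3(BJ)/def2-TZVP, usually to within 1.0 kcal/mol; a single barrier is another matter: its median move, 8.1 kcal/mol, is at least twice the gap's, 0.6 kcal/mol; what is counted is what the change of level does to a pair's gap, not the error of either level.

This pair's own move of the gap, 2.7 kcal/mol, lies beyond the 1.0 kcal/mol that covers eight cases of ten; and the order that is called at B3LYP-D3(BJ)/def2-SVP cannot be called at B3LYP-D3(BJ)/def2-TZVP.

How often such an estimate holds was counted on some computed cases of the class; for further cases it may hold less often.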